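`[CH:6]#[N+:1][CH2-:2].COCC[C:8]#[CH:5]>>COCC[C:8]1=[CH:5][CH2:2][N:1]=[CH:6]1`

`c1ccc([C:6]#[N+:1][CH2-:2])cc1.COCC[C:8]#[CH:5]>>COCC[C:8]1=[CH:5][CH2:2][N:1]=[C:6]1c1ccccc1`

The two reactions drawn here belong to one class: read from left to right, each is a 1,3-dipolar cycloaddition of a nitrile ylide to an alkyne.

One thing differs between the two drawings: C6 carries a hydrogen atom in the hydrogen member and a phenyl group in the phenyl member. Everything else is shared, and these notes cover both reactions at once. The ylide is a three-atom chain: C6 is triple-bonded to N1, and N1 is singly bonded to the methylene carbon C2. Formal charges: plus on N1, minus on C2. The alkyne partner is one and the same molecule in both members. Its terminal carbon C5 has one hydrogen, and its inner carbon C8 bears a chain of two methylene units ending in a methoxy group.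

Two bonds form: C6-C8 and C2-C5. The ends of the ylide add across the alkyne, with C6 going to the chain-bearing carbon and C2 to the carbon with the hydrogen. Nothing is drawn as broken. C8-C5 is a triple bond on the left and a double bond on the right, and the carbon-nitrogen triple bond of the ylide is likewise drawn as a double bond in the product. C6 is an atom that gains a bond, so the changed group sits directly on a reacting atom.

Each product is a five-membered ring with one nitrogen and two double bonds. In that ring, C6 keeps its hydrogen or phenyl group, C8 keeps the chain, and C2 is the methylene between N1 and C5.

Gaps of 1.0 kcal/mol or less are left uncalled; the two barriers have the same kind of zero: the separated molecules; each structure is the one optimised in the gas phase, with the solvent model added by a single-point calculation; electronic energy and the level B3LYP-D3(BJ)/def2-SVP apply to every barrier here.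

The barriers in the gas phase are 8.8 kcal/mol for the hydrogen member and 5.4 kcal/mol for the phenyl member; the phenyl member's is the lower by 3.4 kcal/mol.

In a conductor-like polarizable continuum model of acetonitrile one finds a barrier of 11.1 kcal/mol for the hydrogen member and of 7.0 kcal/mol for the phenyl member, a gap of 4.1 kcal/mol with the phenyl member as the lower.

The hydrogen member's barrier moves by +2.3 kcal/mol from the gas phase to the conductor-like model of acetonitrile, the phenyl member's by +1.6 kcal/mol: the gap (the phenyl member's barrier less the hydrogen member's) goes from -3.4 kcal/mol to -4.1 kcal/mol and so moves by 0.7 kcal/mol.

Over 164 counted pairs, made of 191 reactions of this class, a gap moves by 0.5 kcal/mol in the median where a barrier moves by 1.8 kcal/mol (sizes alone), and by 0.9 kcal/mol or less in eight pairs of ten; among the 113 pairs with a called gap in the gas phase the order is the same in the conductor-like model of acetonitrile for 104, the other way round for none and too close to call for 9; this pair is among those counted.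

Should a further pair of this class come up, the gap in the gas phase stands for the gap in the conductor-like model of acetonitrile, give or take 0.9 kcal/mol in eight cases of ten; against a gap's 0.5 kcal/mol, a barrier's own median move is 1.8 kcal/mol: twice as much or more; what is counted is what the change of medium does to a pair's gap, not the error of the continuum model.

Here the gap moves by 0.7 kcal/mol, which is within the allowance of 0.9 kcal/mol; the order of the two holds, with the phenyl member the lower in the gas phase as in the conductor-like model of acetonitrile.

How often such an estimate holds was counted on some computed cases of the class; for further cases it may hold less often.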